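`C[Si:1](C)(C)[C@@H:2]1[CH:3]=[CH:8][CH:7]=[C:9]1c1ccco1>>C[Si:1](C)(C)[C:9]1(c2ccco2)[CH:2]=[CH:3][CH:8]=[CH:7]1`

`C[Si:1](C)(C)[C@H:2]1[CH:3]=[CH:8][CH:7]=[C:9]1c1ccoc1>>C[Si:1](C)(C)[C:9]1(c2ccoc2)[CH:2]=[CH:3][CH:8]=[CH:7]1`

Taken from left to right as drawn, each of the two reactions is a [1,5]-sigmatropic shift of a silyl group around a cyclopentadiene ring.

The 2-furyl member and the 3-furyl member share one frame: a five-membered carbon ring of C2, C3, C8, C7 and C9, a silicon atom, Si1, carrying three methyl groups, and a furan ring on C9. On the left-hand side of each reaction stands a cyclopentadiene with Si1 on C2. On the right-hand side stands its isomer, with Si1 on C9. The bond changes are the same for both members. The Si1-C9 bond is new on the right-hand side, and the Si1-C2 bond is gone. C2-C3 rises to a double bond, and so does C7-C8. C9-C7 drops to a single bond, and so does C8-C3. One group differs between the members, the furyl group. In the 2-furyl member the furan ring is joined to C9 through its carbon beside the oxygen. In the 3-furyl member it is joined through a carbon with one ring carbon between it and the oxygen. On the left-hand side this group sits on C9, an atom whose bonds change, next to C2, the carbon bearing Si1. On the right-hand side it sits on C9 again, and Si1 shares that carbon with it.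

Reaction energies are ranked with their signs, the more negative being the lower, and not ranked at 1.0 kcal/mol or less apart; the structures of reactants and products were optimised once, at B3LYP-D3(BJ)/def2-SVP, and their harmonic frequencies come from that level too; only the kind of energy changes; level and medium stay B3LYP-D3(BJ)/def2-SVP and the gas phase; for both members the reaction energy is taken between the reactant and the product, each at its lowest located minimum, right-hand side less left-hand side; in the free energies the temperature is 298.15 K and each molecule is an ideal gas at 1 atm.

Taken in electronic energy, the reaction energy is 7.5 kcal/mol in the 2-furyl member's case and 6.7 kcal/mol in the 3-furyl member's; the two differ by 0.8 kcal/mol: too close to call.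

The 2-furyl member's reaction energy in free energy amounts to 7.8 kcal/mol, the 3-furyl member's to 6.3 kcal/mol: a difference of 1.5 kcal/mol, and the 3-furyl member lies lower.

The difference, the 3-furyl member's reaction energy less the 2-furyl member's, is what a formal exchange would cost or give: the 3-furyl member's reaction forwards together with the 2-furyl member's backwards.

The shifts from electronic energy to free energy are +0.3 kcal/mol (the 2-furyl member) and -0.4 kcal/mol (the 3-furyl member); the difference was -0.8 kcal/mol and becomes -1.5 kcal/mol: a change of 0.7 kcal/mol.

Within the class (127 counted pairs from 106 reactions), by size, reaction energies shift by 0.3 kcal/mol in the median and differences change by 0.4 kcal/mol; eight in ten differences change by no more than 0.7 kcal/mol; 108 pairs can be ranked in electronic energy, and in free energy the ranking is unchanged in 98, reversed in none and lost, as too close, in 10; the pairs counted for the class include this pair.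

For a pair of the class that was not counted, the difference in free energy can be put equal to the one in electronic energy, a rule that is off by 0.7 kcal/mol or less eight times out of ten; of the 108 ranked pairs the ranking survives in 98; in this class one reaction energy alone shifts no more than a difference changes: 0.3 kcal/mol against 0.4 kcal/mol in the median; the counts compare one setting with the other and give no verdict on the harmonic treatment.

Carried over unchanged, this pair's difference would be off by 0.7 kcal/mol, within the 0.7 kcal/mol allowed; and a ranking is possible in free energy (the 3-furyl member lower) but not in electronic energy.

How often such an estimate holds was counted on some computed cases of the class; for further cases it may hold less often.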